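Student: How close can one come to the barrier and the shape of the transition state of this ring closure from the drawn structures alone?

Let us start with what the forecaster could see, and what not. It had the two drawn molecules, the product, the bonds that change, the method and the medium. It had no length, no energy and no bond order from the calculation. To fix names: partner A is `[CH2-:1]/[N+:8](C)=[CH:6]\C#N`, which bears C1, C6 and N8, and partner B is `[CH2:7]=[CH:3]C(C)(C)C`, which bears C3 and C7. The whole step is `C/[N+:8]([CH2-:1])=[CH:6]/C#N.CC(C)(C)[CH:3]=[CH2:7]>>CC(C)(C)[C@H:3]1[CH2:1][N:8](C)[C@@H:6](C#N)[CH2:7]1`. In the drawing, C1 is a methylene end with a formal negative charge, N8 carries the formal positive charge and a methyl group, and C6 bears the cyano group. In partner B, C3 bears the tert-butyl group and C7 is a plain methylene end. C6-C7 forms and C1-C3 forms, so a five-membered ring with one nitrogen closes.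

Now the reasoning. The forecaster thought that the cyano group on C6 spreads out the charge and should make partner A slower to react. The forecaster judged that partner B, with only an alkyl group, would offer no strong orbital bias. From these two points it expected a barrier that is moderate and not low. For the lengths, the forecaster reasoned that the large tert-butyl group at C3 would keep C1 at a distance, while C7 should be open to approach. It therefore expected C6-C7 to be the closer contact at the saddle point and C1-C3 to be the longer one. The forecaster assumed that both distances would lie in the usual range for a cycloaddition with the ring only partly made, and it concluded that the transition state should be central.

We turn to geometry. As to its course, the path runs in one stage, and the saddle point has the exo shape. The optimised saddle point has a C6-C7 distance of 2.48 Å at the transition state. The forecast of 2.16 Å for C6-C7 is 0.32 Å shorter than the calculated value. The other contact is found with a C1-C3 distance of 2.34 Å. On this second distance, the forecast of 2.38 Å for C1-C3 is 0.04 Å longer than the calculated value and counts as a hit. The guess that C6-C7 would be the closer contact at the saddle point does not hold: it is the longer of the two. Both bonds end alike in the ring, with a C6-C7 distance of 1.56 Å at the product end of the path and a C1-C3 distance of 1.56 Å.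

How far have the bonds come at that point? One convention is needed for this: by bond order is meant the Wiberg bond order in the IAO basis, by charge the IAO charge, at B3LYP-D3(BJ)/def2-SVP. In the calculation C6-C7 has covered 26% of the way to its product bond order at the transition state, and C1-C3 has covered 31% of the way to its product bond order. Over the pair, the two forming bonds have made 29% of their change in bond order on average. The double bond of partner B keeps a bond order of 1.62 for C7-C3, and within partner A there is a bond order of 1.36 for C1-N8. Where this places the saddle point on the path: the blind forecast that the transition state would be central does not hold: the transition state is early.

Little charge passes between the molecules: partner A has given up 0.05 e of charge at the transition state. The frontier orbitals can be set beside this, and the gap from the HOMO of partner A to the LUMO of partner B at B3LYP-D3(BJ)/def2-SVP, 5.7 eV, and the gap from the HOMO of partner B to the LUMO of partner A at B3LYP-D3(BJ)/def2-SVP, 5.6 eV, are about the same.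

The energies remain, and they need their convention too: energies are given in electronic energy with zero-point energy at PBE0-D3(BJ)/def2-TZVP//B3LYP-D3(BJ)/def2-SVP in the gas phase, unless something else is named, and a barrier is counted from the complex of the two partners. The ring closure comes with a reaction energy in electronic energy with zero-point energy between the minima at the two ends of the path at PBE0-D3(BJ)/def2-TZVP//B3LYP-D3(BJ)/def2-SVP in the gas phase that comes to -48.1 kcal/mol. The height depends on the method. One functional leads to a barrier of 12.5 kcal/mol in electronic energy with zero-point energy above the complex of the two partners at ωB97X-D/def2-TZVP//B3LYP-D3(BJ)/def2-SVP in the gas phase. Another leads to a barrier of 10.7 kcal/mol in electronic energy with zero-point energy above the complex of the two partners at B3LYP-D3(BJ)/def2-TZVP//B3LYP-D3(BJ)/def2-SVP in the gas phase. At the reference method of this answer the calculation finds a barrier of 8.9 kcal/mol in electronic energy with zero-point energy above the complex of the two partners at PBE0-D3(BJ)/def2-TZVP//B3LYP-D3(BJ)/def2-SVP in the gas phase. Set against that number, the blind forecast of 17.0 kcal/mol for the barrier in electronic energy with zero-point energy above the complex of the two partners at PBE0-D3(BJ)/def2-TZVP//B3LYP-D3(BJ)/def2-SVP in the gas phase lies 8.1 kcal/mol over the calculated value.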